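We have this on the board: `[CH2:7]=[S+:9][O-:2].Fc1c(F)c(F)c([C:5]#[CH:4])c(F)c1F>>Fc1c(F)c(F)c([C:5]2=[CH:4][CH2:7][S:9][O:2]2)c(F)c1F`. C7 is a methylene end, double-bonded to S9, and S9 carries O2. As drawn, S9 bears the formal positive charge and O2 the formal negative one. On the alkyne, C4 carries a hydrogen and C5 carries the pentafluorophenyl ring. Two bonds form, C7-C4 and O2-C5, and a ring of five atoms closes. C7-S9 drops to a single bond, and C4-C5 drops to a double bond.

As drawn, from left to right, this step is a 1,3-dipolar cycloaddition of a sulfine (a thiocarbonyl oxide) to an alkyne.

The forecaster reasoned that the pentafluorophenyl ring would make the alkyne electron poor. Such an alkyne should lower the barrier relative to an unactivated alkyne. The forecaster thought the sulfine would be a rather weak dipole, so that dipole should temper the effect. For the energy of the whole step, the forecaster reasoned that two new bonds would replace one alkyne pi bond and the delocalized pi system of the sulfine. It reasoned that the sulfine would have little stabilization to lose, and it expected the weak sulfur-oxygen single bond in the ring to count against the gain. The forecaster concluded that the step would be clearly exothermic.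

So how high is the saddle point? Barriers are counted from the separated molecules; unless something else is named they are given in electronic energy, in the gas phase, at ωB97M-V/def2-TZVP//B3LYP-D3(BJ)/def2-SVP. We start from a 19.7 kcal/mol barrier in electronic energy above the separated molecules at ωB97M-V/def2-TZVP//B3LYP-D3(BJ)/def2-SVP in the gas phase. The blind forecast of 16.0 kcal/mol for the barrier in electronic energy above the separated molecules at ωB97M-V/def2-TZVP//B3LYP-D3(BJ)/def2-SVP in the gas phase lies 3.7 kcal/mol under the calculated value.

Now we climb the ladder of energies, one rung at a time. The first rung is a 20.6 kcal/mol barrier in electronic energy with zero-point energy above the separated molecules at ωB97M-V/def2-TZVP//B3LYP-D3(BJ)/def2-SVP in the gas phase. The next is a 20.3 kcal/mol barrier in enthalpy above the separated molecules at ωB97M-V/def2-TZVP//B3LYP-D3(BJ)/def2-SVP in the gas phase. Then we reach a 30.6 kcal/mol barrier in free energy (harmonic, 1 atm) above the separated molecules at ωB97M-V/def2-TZVP//B3LYP-D3(BJ)/def2-SVP in the gas phase. Treating the low modes brings us to a 32.4 kcal/mol barrier in free energy (low modes after Grimme, 1 atm) above the separated molecules at ωB97M-V/def2-TZVP//B3LYP-D3(BJ)/def2-SVP in the gas phase.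

The standard state is the reference concentration or pressure at which every species is counted in a free energy, here unit molarity for a dissolved species against unit pressure for a gas. On the molar reference we write a 28.8 kcal/mol barrier in free energy (harmonic, 1 M) above the separated molecules at ωB97M-V/def2-TZVP//B3LYP-D3(BJ)/def2-SVP in the gas phase. Beside it we write a 30.5 kcal/mol barrier in free energy (low modes after Grimme, 1 M) above the separated molecules at ωB97M-V/def2-TZVP//B3LYP-D3(BJ)/def2-SVP in the gas phase.

Where does the step lead? We note a reaction energy in electronic energy between the minima at the two ends of the path at B3LYP-D3(BJ)/def2-SVP in the gas phase that comes to -55.1 kcal/mol. We also note a reaction energy in electronic energy between the minima at the two ends of the path at ωB97M-V/def2-TZVP//B3LYP-D3(BJ)/def2-SVP in the gas phase that comes to -45.8 kcal/mol. Finally we note a reaction energy in electronic energy between the separate, relaxed molecules of the two sides at ωB97M-V/def2-TZVP//B3LYP-D3(BJ)/def2-SVP in the gas phase that comes to -51.4 kcal/mol. The blind forecast of -35.0 kcal/mol for the reaction energy in electronic energy between the separate, relaxed molecules of the two sides at ωB97M-V/def2-TZVP//B3LYP-D3(BJ)/def2-SVP in the gas phase lies 16.4 kcal/mol over the calculated value.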